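`COC(=O)[C:1](C#N)=[N+:5]=[N-:8].C[C:7]#[C:4]CO`

Bonds to make, bonds to undo: the labels C1, N5, N8, C4 and C7 mark them in `COC(=O)[C:1](C#N)=[N+:5]=[N-:8].C[C:7]#[C:4]CO>>COC(=O)[C@:1]1(C#N)[N:5]=[N:8][C:4](CO)=[C:7]1C`. As drawn, from left to right, this step is a 1,3-dipolar cycloaddition of a diazo compound to an alkyne. Two new bonds have to be made, C1-C7 and N8-C4. C1-N5 drops to a single bond, and C7-C4 drops to a double bond. N5-N8 is drawn as a double bond on both sides of the arrow.

The diazo compound `COC(=O)[C:1](C#N)=[N+:5]=[N-:8]` has its substituents on one carbon, C1, which bears a methyl ester group, a cyano group and the chain of two nitrogens. In the drawing C1 is doubly bonded to N5, N5 holds a formal positive charge, and the end nitrogen N8 holds a formal negative charge. C1 bears no hydrogen. The partner `C[C:7]#[C:4]CO` is an internal alkyne with two different ends. C7 bears a methyl group and C4 bears a hydroxymethyl group, and neither alkyne carbon bears a hydrogen. The hydroxyl oxygen takes part in none of the bonds that change. The labels fix the pairing as drawn: the carbon end of the diazo unit joins the methyl-bearing alkyne carbon, and the nitrogen end joins the carbon with the hydroxymethyl group.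

The product `COC(=O)[C@:1]1(C#N)[N:5]=[N:8][C:4](CO)=[C:7]1C` is a neutral ring of five atoms, closed through the new bonds and carrying no formal charges. In it C1 is a saturated carbon with four different neighbours, the ester carbon, the cyano carbon, N5 and C7, and it is drawn as a stereocentre. The ring holds a nitrogen-nitrogen double bond and a carbon-carbon double bond, with the methyl group on C7 and the hydroxymethyl group on C4.

Geometries from B3LYP-D3(BJ)/def2-SVP; on them electronic energies in the gas phase, barriers from the separated molecules. This step's barrier is 14.7 kcal/mol at B3LYP-D3(BJ)/def2-SVP and 18.8 kcal/mol at B3LYP-D3(BJ)/def2-TZVP: it moves by +4.1 kcal/mol. Over 226 steps of the class, computed alike, that change has a median of +2.8 kcal/mol; its middle eight tenths run from +1.8 kcal/mol to +4.6 kcal/mol: this step lies inside that span. The barrier at B3LYP-D3(BJ)/def2-SVP with the class's median added came within 1.8 kcal/mol of the barrier at B3LYP-D3(BJ)/def2-TZVP in eight of ten or more of these steps: allow for as much on a next step of the class. For this step the sum is 17.5 kcal/mol and the barrier at B3LYP-D3(BJ)/def2-TZVP 18.8 kcal/mol: 1.3 kcal/mol apart, within the allowance.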